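`[CH:6]#[N+:5][S-:4].[CH:7]#[CH:8]>>[cH:6]1[n:5][s:4][cH:8][cH:7]1`

`CC(C)(C)[C:6]#[N+:5][S-:4].[CH:7]#[CH:8]>>CC(C)(C)[c:6]1[n:5][s:4][cH:8][cH:7]1`

Taken from left to right as drawn, the one reaction is a 1,3-dipolar cycloaddition of a nitrile sulfide to an alkyne and so is the other.

The single change between the two drawings is the group on C6: a hydrogen atom in the hydrogen member, a tert-butyl group in the tert-butyl member. On the left-hand side of each reaction stand two molecules: the nitrile sulfide, a chain of C6, N5 and S4 with a triple bond C6-N5, a formal positive charge on N5 and a formal negative charge on S4; and the alkyne, with a triple bond C7-C8. On the right-hand side stands one uncharged molecule with a five-membered ring. The ring runs through C6, N5, S4, C8 and C7. Its new bonds are C6-C7 and S4-C8. C6-N5 and C7-C8 are triple on the left-hand side and ring bonds on the right-hand side. On each side the group sits on C6, itself one of the atoms whose bonds change.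

The same structures, those optimised in the gas phase, are used in both media; reaction energies are ranked with their signs, the more negative being the lower, and not ranked at 1.0 kcal/mol or less apart; one definition serves both members: right-hand side less left-hand side, taken between the separate, relaxed molecules of the two sides; only the medium changes; the reaction energies stay electronic and at B3LYP-D3(BJ)/def2-SVP. In the gas phase the reaction energy of the hydrogen member is -86.9 kcal/mol and that of the tert-butyl member -82.6 kcal/mol, so that the hydrogen member lies 4.3 kcal/mol lower. The hydrogen member has a reaction energy of -82.6 kcal/mol in a conductor-like polarizable continuum model of acetonitrile, the tert-butyl member one of -77.1 kcal/mol: the hydrogen member is lower in reaction energy by 5.5 kcal/mol. On paper, the tert-butyl member's reaction forwards and the hydrogen member's backwards add up to an exchange, whose energy is the tert-butyl member's reaction energy less the hydrogen member's. Between the gas phase and the conductor-like model of acetonitrile the shifts in reaction energy are +4.3 kcal/mol for the hydrogen member, +5.5 kcal/mol for the tert-butyl member; that takes the difference from +4.3 kcal/mol to +5.5 kcal/mol: a change of 1.2 kcal/mol. For 363 pairs from 281 reactions of the class, 0.4 kcal/mol is the median size of a difference's change, 3.5 kcal/mol that of a reaction energy's shift; in eight pairs out of ten the change is 1.0 kcal/mol or less; a lower member is named in the gas phase in 186 pairs; in the conductor-like model of acetonitrile that member stays lower in 168, gives way in 6, and the call is too close in 12; this pair was itself counted. For a pair of the class that was not counted, estimate the difference in the conductor-like model of acetonitrile by the one in the gas phase; eight times out of ten the two lie within 1.0 kcal/mol; in 168 of the 186 ranked pairs the lower member stays the same; the 0.4 kcal/mol of a difference compares with 3.5 kcal/mol for a reaction energy on its own: at least double; the accuracy of the continuum model is not what these counts test. In this pair the difference changes by 1.2 kcal/mol, outside the rule's 1.0 kcal/mol; and the hydrogen member keeps the lower reaction energy from the gas phase to the conductor-like model of acetonitrile.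

How often such an estimate holds was counted on some computed cases of the class; for further cases it may hold less often.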